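Start with what is on the page. The ylide `CC(=O)/[CH:3]=[N+:5](/C)[CH2-:9]` has a reacting chain of C3, N5 and C9. C3 carries an acetyl group and one hydrogen, with the carbonyl carbon bonded straight to it. N5 carries a methyl group and the formal plus charge, and C9 is a bare methylene end with the formal minus charge. The alkene `N#C/[CH:8]=[CH:4]/C#N` has one cyano group on C8 and one on C4, drawn trans across the double bond, and each of these carbons also holds one hydrogen.

Two bonds form, C3-C8 and C9-C4, and C8-C4 and C3-N5 each drop to a single bond. The new ring runs through C3, N5, C9, C4 and C8. Each product is a five-membered ring with one nitrogen in it. N5 keeps its methyl group, and the acetyl group and the two cyano groups end up on three neighbouring ring carbons.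

The bonds are common to both paths, and the fork lies in the stereochemistry. Path 2 is `CC(=O)/[CH:3]=[N+:5](/C)[CH2-:9].N#C/[CH:8]=[CH:4]/C#N>>CC(=O)[C@@H:3]1[N:5](C)[CH2:9][C@@H:4](C#N)[C@@H:8]1C#N`, and path 1 is `CC(=O)/[CH:3]=[N+:5](/C)[CH2-:9].N#C/[CH:8]=[CH:4]/C#N>>CC(=O)[C@@H:3]1[N:5](C)[CH2:9][C@H:4](C#N)[C@H:8]1C#N`. The products are `CC(=O)[C@H:3]1[C@@H:8](C#N)[C@H:4](C#N)[CH2:9][N:5]1C` for path 2 and `CC(=O)[C@H:3]1[C@H:8](C#N)[C@@H:4](C#N)[CH2:9][N:5]1C` for path 1. C3 is drawn alike in the two, while C4 and C8 are drawn with the opposite sense, and the products are diastereomers of each other. Anyone planning a synthesis of this ring will want to compare the two routes.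

From the structures the forecaster reasoned that C9 would be far more nucleophilic than the acetyl-bearing C3. It reasoned that the bond at C3 would still be long at the transition state. The forecaster pictured path 2 as an approach that would put the acetyl group and the C8 cyano group on the same face. It expected a small attraction from overlap between these two conjugated groups, and it expected the gas phase to exaggerate that contact. Path 1 would lack this contact. The forecaster expected that path 2 would have the lower barrier by a small margin.

The level is ωB97M-V/def2-TZVP//B3LYP-D3(BJ)/def2-SVP in the gas phase and the energies are given in electronic energy, unless something else is named; a barrier is counted from the separated molecules. On the barriers themselves, the blind forecast that path 2 would have the lower barrier does not hold: the barrier in electronic energy above the separated molecules at ωB97M-V/def2-TZVP//B3LYP-D3(BJ)/def2-SVP in the gas phase on path 2, -5.2 kcal/mol, and that on path 1, -5.0 kcal/mol, are about the same.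

Now to the transition states of the two paths. In each, the acetyl carbonyl group is turned s-cis to the reacting C3-N5 double bond beside it. Bond orders are Wiberg bond orders in the IAO basis and charges are IAO charges, at B3LYP-D3(BJ)/def2-SVP. The transition state is early in both paths.

There is a second pair of barriers to look at. Path 2 has a barrier of -9.6 kcal/mol in electronic energy above the separated molecules at B3LYP-D3(BJ)/def2-SVP in the gas phase on path 2. Path 1 has a barrier of -8.9 kcal/mol in electronic energy above the separated molecules at B3LYP-D3(BJ)/def2-SVP in the gas phase on path 1. Side by side, the barrier in electronic energy above the separated molecules at B3LYP-D3(BJ)/def2-SVP in the gas phase on path 2, -9.6 kcal/mol, and that on path 1, -8.9 kcal/mol, are about the same. Back with the main pair, the barrier in electronic energy above the separated molecules at ωB97M-V/def2-TZVP//B3LYP-D3(BJ)/def2-SVP in the gas phase of path 1 and that of path 2 lie 0.2 kcal/mol apart, which counts as about the same. For the chemist choosing between these two diastereomers, path 2 and path 1 lie too close to name a winner.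

Next, the two saddle points side by side, bond by bond and atom by atom: the two paths are about the same in the share of its change in bond order that C3-C8 has made, the share of its change in bond order that C9-C4 has made, the charge on C3, the charge on C9, the charge on C8 and the charge on C4, all at the transition state.

The two ring products remain. Path 2 comes to a reaction energy of -56.2 kcal/mol in electronic energy between the separate, relaxed molecules of the two sides at ωB97M-V/def2-TZVP//B3LYP-D3(BJ)/def2-SVP in the gas phase on path 2. Path 1 comes to a reaction energy of -56.3 kcal/mol in electronic energy between the separate, relaxed molecules of the two sides at ωB97M-V/def2-TZVP//B3LYP-D3(BJ)/def2-SVP in the gas phase on path 1. Set next to each other, the reaction energy in electronic energy between the separate, relaxed molecules of the two sides at ωB97M-V/def2-TZVP//B3LYP-D3(BJ)/def2-SVP in the gas phase on path 2, -56.2 kcal/mol, and that on path 1, -56.3 kcal/mol, are about the same.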